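`O=C1[C@@H](CCCCCC1)Cc1c(O)cc(C[C@H]2CCCCCCC2=O)c(OC[CH:6]=[CH2:5])[c:7]1`

How close do C6 and C7 stand at the transition state of this ring closure? Here is the step as drawn: `O=C1[C@@H](CCCCCC1)Cc1c(O)cc(C[C@H]2CCCCCCC2=O)c(OC[CH:6]=[CH2:5])[c:7]1>>C1CC[C@@H](Cc2[c:7]3[C@@H:6](COc3c(cc2O)C[C@H]2CCCCCCC2=O)[CH2:5])C(CCC1)=O`

Start on the left. C7 is a carbon of the aromatic ring, it carries no hydrogen, and it bears the radical. Its neighbour in the ring holds an oxygen, and that oxygen is joined to a methylene group attached to C6. C6 and C5 share the double bond of the allyl group, with C5 as its terminal methylene carbon. The aromatic ring also carries a hydroxyl group and two methylene links. Each of those links runs to an eight-membered ring ketone.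

Now compare the right side. C6-C7 forms. C5-C6 turns into a single bond, and C5 carries the radical in the product.

The step is a closure of a five-membered ring by an aryl radical at an allyl group.

Two questions come from the drawing. How long is the new bond at the saddle point, and how much has the double bond stretched there? The saddle point shows C6-C7 measuring 2.35 Å at the transition state and a C5-C6 distance of 1.34 Å at the saddle. For comparison, the reactant side has C5-C6 measuring 1.32 Å in the path's first minimum. The product side has C6-C7 of length 1.52 Å at the path's product end and a C5-C6 distance of 1.49 Å at the product end of the path.

What does this closure cost in energy, and where does the step come out? Both geometries and energies were computed with OrbMol v2 (a neural network potential). For the energies, values are gas-phase free energy (low modes treated after Grimme, at 298 K and 1 atm), counted from the starting minimum. The calculation yields a 3.2 kcal/mol barrier for the closure. The whole step carries a reaction energy of -33.8 kcal/mol, from one end of the path to the other. One starting conformer lies behind the barrier. The potential imitates ωB97M-V with def2-TZVPD.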